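On the left of `C[C:6](/[CH:1]=[CH:8]/c1ccccc1F)=[N+:9]=[N-:2]>>C[C:6]1=[CH:1][C@H:8](c2ccccc2F)[N:2]=[N:9]1`, C6 bears a methyl group and is bonded to the first of the two nitrogens of the diazo unit, N9 and N2, with N2 at the open end of that chain. As drawn, N9 carries the formal positive charge and N2 the formal negative charge. C6 is also bonded to C1, and a double bond joins C1 to C8. C8 carries one hydrogen and an ortho-fluorophenyl group. The atoms C8, C1, C6, N9 and N2 form an open chain, and its two ends, C8 and N2, are the atoms that have to meet. On the right, the new C8-N2 bond closes a five-membered ring of C6, C1, C8, N2 and N9, and this ring holds no formal charges. C8-C1 and C6-N9 each drop to a single bond, and C1-C6 rises to a double bond. The methyl group stays on C6 and the fluorophenyl group stays on C8. The step drawn here, read from left to right, is a 1,5-electrocyclisation of a vinyldiazo compound to a 3H-pyrazole.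

The saddle point of this step and the minima on both sides were optimised at B3LYP-D3(BJ)/def2-SVP in the gas phase, and each other level named here is a single point on those structures. How high is the barrier to forming the C8-N2 bond? How far does that number differ from one level to the next? Energies are given in electronic energy at B3LYP-D3(BJ)/def2-SVP in the gas phase and a barrier is counted from the minimum at the reactant end of the path, unless something else is named. The step has a barrier of 22.3 kcal/mol above the minimum at the reactant end of the path, in electronic energy at B3LYP-D3(BJ)/def2-SVP in the gas phase. A single point on those structures gives a barrier of 21.4 kcal/mol above the minimum at the reactant end of the path, in electronic energy at B3LYP/6-31G(d)//B3LYP-D3(BJ)/def2-SVP in the gas phase. A further single point yields a barrier of 24.4 kcal/mol above the minimum at the reactant end of the path, in electronic energy at M06-2X/6-31G(d)//B3LYP-D3(BJ)/def2-SVP in the gas phase.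

What separates the two minima at the ends of the path? The step comes with a -1.9 kcal/mol reaction energy between the minima at the two ends of the path, in electronic energy at B3LYP-D3(BJ)/def2-SVP in the gas phase. The first single point gives a -3.8 kcal/mol reaction energy between the minima at the two ends of the path, in electronic energy at B3LYP/6-31G(d)//B3LYP-D3(BJ)/def2-SVP in the gas phase. The second one gives a -10.0 kcal/mol reaction energy between the minima at the two ends of the path, in electronic energy at M06-2X/6-31G(d)//B3LYP-D3(BJ)/def2-SVP in the gas phase.

How far does each single point stand from the barrier of the level that supplied the structures? Set against B3LYP-D3(BJ)/def2-SVP, B3LYP/6-31G(d)//B3LYP-D3(BJ)/def2-SVP moves the barrier, counted from the minimum at the reactant end of the path, by 0.9 kcal/mol: the two values count as about the same; both barriers are in electronic energy in the gas phase. Turning to the remaining single point, set against B3LYP-D3(BJ)/def2-SVP, M06-2X/6-31G(d)//B3LYP-D3(BJ)/def2-SVP raises the barrier, counted from the minimum at the reactant end of the path, by 2.1 kcal/mol; both barriers are in electronic energy in the gas phase.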